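Which bonds have to be made and broken in `c1coc(C/[C:9](=[O+:5]/[O-:2])[CH2:7]c2ncco2)n1>>c1coc(C/[C:9]([O:5][OH:2])=[CH:7]\c2ncco2)n1`? H7-O2 forms. H7-C7 breaks.

As drawn, from left to right, this step is a 1,4-shift of a hydrogen from the syn alkyl group of a carbonyl oxide to its end oxygen.

What is the reactant? It is the carbonyl oxide `[O-:2][O+:5]=[C:9](Cc1ncco1)[CH2:7]c1ncco1`, neutral overall, with formal charges of opposite sign on its two oxygens. C9 is doubly bonded to O5, which carries the positive charge, and O5 is singly bonded to O2, which carries the negative charge.

What does C9 bear beyond O5? It bears two methylene groups, alike as drawn, and C7 is the carbon of one of them. Each methylene group is joined to an oxazole ring, a five-membered ring of three carbons, one oxygen and one nitrogen. The link runs through the ring carbon that stands between the ring oxygen and the ring nitrogen.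

What does C7 hold in the reactant? It holds H7, a second hydrogen, C9 and an oxazole ring.

Which further bonds does the drawing change? C7-C9 rises to a double bond, and C9-O5 drops to a single bond.

What is new in the product, `[OH:2][O:5]/[C:9](=[CH:7]/c1ncco1)Cc1ncco1`? It is a vinyl hydroperoxide: C9 bears a hydroperoxy group through O5, O2 bears the former H7, and C7 bears one hydrogen beside its oxazole ring. Both oxygens are now uncharged.

Geometries from B3LYP-D3(BJ)/def2-SVP; on them electronic energies in the gas phase, barriers from the reactant at its lowest located minimum.

13.6 kcal/mol at B3LYP/def2-SVP, 13.2 kcal/mol at B3LYP-D3(BJ)/def2-SVP: this step's barrier moves by -0.4 kcal/mol between the two.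

For that change the class's median is +0.2 kcal/mol over 52 steps computed alike; eight of ten lie between -0.6 kcal/mol and +1.9 kcal/mol; this step lies inside that span.

In the median the class hardly moves, by +0.2 kcal/mol: what matters is the allowance; for a next step computed alike expect the barrier at B3LYP-D3(BJ)/def2-SVP within 1.7 kcal/mol of its barrier at B3LYP/def2-SVP plus the class's median: it held in eight of ten or more of these steps.

Two distances for this step: 0.4 kcal/mol between its barriers at B3LYP/def2-SVP and at B3LYP-D3(BJ)/def2-SVP as they stand, 0.6 kcal/mol once the median is added (13.8 kcal/mol): the latter is within the allowance; here the barrier at B3LYP/def2-SVP taken as it is lies nearer than the sum.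

This step belongs to the 52 steps counted.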